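Student: In `N[C@@H:2]([OH:5])[C@@H:8](N)[OH:1]>>N[C@H:2]([OH:1])[C@H:8](N)[OH:5]`, the two hydroxyl groups trade carbons; how high is the barrier for that, and what does the saddle point look like?

Tutor: Let us begin where somebody with only the drawings would begin. The forecaster thought at once of a swap in a single event, each oxygen expected to leave one carbon while it attaches to the neighbour. The forecaster mistook reactant and product, which are in fact enantiomers, for the same compound with the labels exchanged, and so reasoned that the transition state should sit midway along the path. By that same symmetry it reasoned that the breaking and the forming bond at C8 should be equally long there. The forecaster pictured both oxygens bridging the two carbons, and it expected each carbon-oxygen distance to be stretched beyond a normal single bond yet short of a nonbonded contact. For the barrier, the forecaster argued that the cost would depend on how well the carbons tolerate positive character. It reasoned that the amino group on each carbon should take up that character and should make the shift accessible.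

Now read the drawing itself. In `N[C@@H:2]([OH:5])[C@@H:8](N)[OH:1]` the atom O1 sits on C8 and O5 sits on C2, and each carbon also carries an amino group. In `N[C@H:2]([OH:1])[C@H:8](N)[OH:5]` the oxygens have changed places. C8-O1 breaks and C2-O5 breaks. C8-O5 forms and C2-O1 forms. The reacting atoms C2, O5, C8 and O1 make a ring of four atoms at the transition state.

Geometry comes next. The reactant has C8-O1 measuring 1.40 Å at the reactant end of the path and C2-O5 measuring 1.40 Å. At the top of the path, the new contact at C8 appears as C8-O5 measuring 2.02 Å at the transition state. On that distance, the forecast of 1.95 Å for C8-O5 was 0.07 Å too short, which counts as a hit. The departing oxygen on the same carbon gives C8-O1 measuring 2.03 Å. The forecast of 1.95 Å for C8-O1 was 0.08 Å too short, which counts as a hit. The other carbon mirrors this: C8-O5 at the transition state, 2.02 Å, and C2-O1, 2.02 Å, are about the same, and C8-O1 at the transition state, 2.03 Å, and C2-O5, 2.03 Å, are about the same.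

How far has each bond come? A convention is needed here: by bond order is meant the Wiberg bond order in the IAO basis, by charge the IAO charge, at B3LYP-D3(BJ)/def2-SVP. At C8, C8-O1 has covered 73% of the way to its product bond order at the transition state, while C8-O5 has covered 31% of the way to its product bond order. Over the whole ring, on average the four forming and breaking bonds stand at 52% of their change in bond order. As to where the saddle point lies, the blind forecast that the transition state would be central holds: the saddle point is central.

The oxygens can also be followed by their charges. O1 carries a charge of -0.56 e on O1 at the reactant end of the path and then a charge of -0.74 e on O1 at the transition state. C8 carries a charge of 0.17 e on C8 at the reactant end of the path and then a charge of 0.18 e on C8 at the transition state.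

Finally your question about the height. For the energies, what follows is electronic energy at ωB97M-V/def2-TZVP on geometries from B3LYP-D3(BJ)/def2-SVP in the gas phase wherever nothing else is named, with each barrier counted from the minimum at the reactant end of the path. The two ends of the path are separated by a reaction energy in electronic energy between the minima at the two ends of the path at ωB97M-V/def2-TZVP//B3LYP-D3(BJ)/def2-SVP in the gas phase that comes to 2.8 kcal/mol. A second functional yields a barrier in electronic energy above the minimum at the reactant end of the path at M06-2X/def2-TZVP//B3LYP-D3(BJ)/def2-SVP in the gas phase that comes to 93.2 kcal/mol. The climb to the four-membered saddle point is a barrier in electronic energy above the minimum at the reactant end of the path at ωB97M-V/def2-TZVP//B3LYP-D3(BJ)/def2-SVP in the gas phase that comes to 87.7 kcal/mol. Set against this number, the blind forecast of 38.0 kcal/mol for the barrier in electronic energy above the minimum at the reactant end of the path at ωB97M-V/def2-TZVP//B3LYP-D3(BJ)/def2-SVP in the gas phase was 49.7 kcal/mol too low.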